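`C[S@+:9]([CH2-:4])[CH2:5][CH:8](CC#N)CC#N`

A: One position varies here: the group on C8, which stands there twice in every member. Five groups are tried on it: cyanomethyl, 3-furyl, 2-furyl, cyclopropyl and ethyl. Let us start from the cyanomethyl member as drawn: `C[S@+:9]([CH2-:4])[CH2:5][CH:8](CC#N)CC#N>>C[S:9][CH3:4].N#CC[C:8](CC#N)=[CH2:5]`.

B: Read it to me bond by bond. What does every member have to do?

A: In the reactant S9 carries a positive formal charge and C4, bound to it, a negative one. S9 has three carbons on it: a methyl group, C4 and C5. C5 is bound to C8, and C8 bears H8. Across the arrow H8-C4 forms, H8-C8 breaks and C5-S9 breaks.

B: What is left at the end?

A: Two molecules. C4 has taken up H8 and has become a methyl group, and the sulfur departs as `CSC`. The other fragment is `[CH2:5]=[C:8](CC#N)CC#N`. C8-C5 rises to a double bond. C5 keeps its two hydrogens, and C8 keeps both of its groups.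

B: Do the reacting atoms close a ring on the way?

A: In the cyanomethyl and 2-furyl members they form a ring of five atoms at the transition state: C4, S9, C5, C8 and H8. H8 is the atom that crosses it, from C8 to C4.

B: And the variation, where does it sit relative to all that?

A: Directly on C8, the atom that gives up H8. That places it one bond from C5 and two from S9. The labels C4, C5, C8, S9 and H8 mean the same atoms in all five members; only the two groups change.

B: Which atom of each group touches C8?

A: A carbon, in all five.

B: Then sort them as drawn.

A: Two members carry a five-membered ring with one oxygen. `[CH2-:4][S@@+:9](C)[CH2:5][CH:8](c1ccco1)c1ccco1` is the 2-furyl member, its ring bound to C8 through the carbon next to the oxygen, two bonds from C8 to that oxygen. `[CH2-:4][S@+:9](C)[CH2:5][CH:8](c1ccoc1)c1ccoc1` is the 3-furyl member, with one ring carbon between the attachment point and the oxygen, three bonds from C8 to that oxygen. The cyclopropyl member, `[CH2-:4][S@+:9](C)[CH2:5][CH:8](C1CC1)C1CC1`, also joins C8 through a ring carbon, but its ring has three atoms, all carbon. The two others are open chains that reach C8 through a methylene: `[CH2-:4][S@@+:9](C)[CH2:5][CH:8](CC)CC` ends in a methyl group, and `[CH2-:4][S@@+:9](C)[CH2:5][CH:8](CC#N)CC#N` in a cyano group, with its nitrogen three bonds from C8.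

B: And on the product side?

A: In `C=C(c1ccco1)c1ccco1` the new double bond stands on the carbon that carries both furyl rings. In `C=C(C1CC1)C1CC1` that carbon carries both three-membered rings, and in `C=C(CC)CC` both ethyl groups.

B: So two questions are open. How high is each barrier, and which other quantity changes from member to member along with it?

A: For the energies, the setting, unless another is named: electronic energy, ωB97M-V/def2-TZVP//B3LYP-D3(BJ)/def2-SVP, the gas phase, with a barrier measured from the reactant at its lowest located minimum.

B: How high, then?

A: In rising order of the barrier in electronic energy above the reactant at its lowest located minimum at ωB97M-V/def2-TZVP//B3LYP-D3(BJ)/def2-SVP in the gas phase: the 2-furyl member, 9.6 kcal/mol; the 3-furyl member, 14.0 kcal/mol; the cyanomethyl member, 15.4 kcal/mol; the ethyl member, 19.8 kcal/mol, and the cyclopropyl member, 20.0 kcal/mol, about the same.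

B: Is there a second set of barriers to stand beside these?

A: The series shows a range of 10.4 kcal/mol between the lowest and the highest value of the barrier in electronic energy above the reactant at its lowest located minimum at ωB97M-V/def2-TZVP//B3LYP-D3(BJ)/def2-SVP in the gas phase in the series. Beside it stands a range of 6.9 kcal/mol between the lowest and the highest value of the barrier in electronic energy above the reactant at its lowest located minimum at B3LYP-D3(BJ)/def2-SVP in the gas phase in the series.

B: One quantity at a time, then. Now the reaction energies.

A: In rising order of the reaction energy in electronic energy between the separate, relaxed molecules of the two sides at ωB97M-V/def2-TZVP//B3LYP-D3(BJ)/def2-SVP in the gas phase: the 2-furyl member, -35.6 kcal/mol; the 3-furyl member, -33.7 kcal/mol; the ethyl member, -30.0 kcal/mol; the cyclopropyl member, -28.6 kcal/mol; the cyanomethyl member, -26.7 kcal/mol.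

B: Does the reaction energy go along with the barrier here?

A: Among the five members, in seven of the nine pairs that differ in both, the lower barrier in electronic energy above the reactant at its lowest located minimum at ωB97M-V/def2-TZVP//B3LYP-D3(BJ)/def2-SVP in the gas phase goes with the lower reaction energy between the separate, relaxed molecules of the two sides, in the other two with the higher.

B: Next, the transition states.

A: For this part, the bond orders are of Wiberg's kind, in the IAO basis, at B3LYP-D3(BJ)/def2-SVP. The transition state is early in all five members.

B: How far has C5-S9 come in each member?

A: In rising order of the share of its change in bond order that C5-S9 has made at the transition state: the 2-furyl member, 20%; the 3-furyl member, 30%, and the cyanomethyl member, 32%, about the same; the ethyl member, 45%, and the cyclopropyl member, 50%, about the same.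

B: And inside one member, how do the drawn bonds stand against each other? Begin with the cyanomethyl member.

A: At the transition state of the cyanomethyl member, H8-C4, H8-C8 and C5-S9 are about equally far along. In numbers, H8-C4 has covered 30% of the way to its product bond order at the transition state of the cyanomethyl member, and H8-C8 has covered 30% of the way to its product bond order.

B: The ethyl and cyclopropyl members?

A: At the transition state of the ethyl member, H8-C4 is less advanced than C5-S9, and H8-C8 and H8-C4 are about equally far along at the transition state of the ethyl member. At the transition state of the cyclopropyl member, C5-S9 is further along than H8-C8, and H8-C8 and H8-C4 are about equally far along at the transition state of the cyclopropyl member.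

B: The furyl pair?

A: C5-S9 and H8-C4 are about equally far along at the transition state of the 3-furyl member. At the transition state of the 2-furyl member, H8-C8 and H8-C4 are about equally far along.

B: Now the two bonds to H8 as lengths. Where does H8 stand between C8 and C4?

A: In rising order of the length of H8-C4 at the transition state: the cyanomethyl member, 1.62 Å; the 2-furyl member, 1.66 Å, and the cyclopropyl member, 1.66 Å, and the 3-furyl member, 1.67 Å, and the ethyl member, 1.69 Å, about the same. H8-C8 at the transition state of the cyanomethyl member, 1.25 Å, is shorter than H8-C4, 1.62 Å.

B: And the bond to the sulfur? Give me the C5-S9 distances.

A: The optimised structures have a C5-S9 distance of 2.15 Å at the transition state of the 2-furyl member and a C5-S9 distance of 2.21 Å at the transition state of the 3-furyl member. Beside them stand a C5-S9 distance of 2.31 Å at the transition state of the cyanomethyl member, a C5-S9 distance of 2.34 Å at the transition state of the ethyl member and a C5-S9 distance of 2.35 Å at the transition state of the cyclopropyl member.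

B: Does the C5-S9 distance at the transition state go along with the barrier?

A: Among the five members, in every pair that differs in both, the lower barrier in electronic energy above the reactant at its lowest located minimum at ωB97M-V/def2-TZVP//B3LYP-D3(BJ)/def2-SVP in the gas phase goes with the shorter C5-S9 distance at the transition state; in one further pair the barrier differs though that distance does not.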